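`CC(C)(C)[c:3]1[n:10][n:6][cH:11][n:1][n:2]1.CO[C:4]#[CH:8]`

What does one methoxy group on the alkyne do to its reaction with this six-membered nitrogen ring?

Begin with the single change, the group on C4. The methoxy member brings the partner `C#COC`, the hydrogen member brings `C#C`, and both meet the same ring, `CC(C)(C)c1nncnn1`. As drawn, the methoxy member runs `CC(C)(C)[c:3]1[n:10][n:6][cH:11][n:1][n:2]1.CO[C:4]#[CH:8]>>CO[C:4]1=[CH:8][C@H:11]2[N:6]=[N:10][C@:3]1(C(C)(C)C)[N:2]=[N:1]2`, and the hydrogen member runs `CC(C)(C)[c:3]1[n:10][n:6][cH:11][n:1][n:2]1.[CH:4]#[CH:8]>>CC(C)(C)[C@:3]12[N:10]=[N:6][C@H:11]([N:1]=[N:2]1)[CH:8]=[CH:4]2`.

Read the labels with care. C3 carries the tert-butyl group, C11 carries a hydrogen, and C4 and C8 are the two alkyne carbons. Two bonds form, C3-C4 and C11-C8. The varied group sits directly on C4, an atom that gains a bond. C4-C8 is triple in the partner and double in the product, and N2-N1 and N10-N6 are drawn as double bonds in the product.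

That leaves several open questions, and we can take them in turn. How high is the barrier with each group? How far has each forming bond come at the transition state, and how evenly? What charge sits on C4 and on C8? Where does each reaction end?

Start with the energies: the level is ωB97M-V/def2-TZVP//B3LYP-D3(BJ)/def2-SVP in the gas phase, the energies are given in electronic energy and a barrier is counted from the separated molecules, unless something else is named. For the barrier, going from the hydrogen member to the methoxy member raises the barrier in electronic energy above the separated molecules at ωB97M-V/def2-TZVP//B3LYP-D3(BJ)/def2-SVP in the gas phase by 1.8 kcal/mol, from 17.7 kcal/mol to 19.5 kcal/mol.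

Now look at each transition state in turn. Here by bond order is meant the Wiberg bond order in the IAO basis, by charge the IAO charge, at B3LYP-D3(BJ)/def2-SVP. For the position along the path, the transition state is early in both members. The varied group stands on C4, and the next question concerns C3-C4 and its companion C11-C8. Of these two bonds, C11-C8 and C3-C4 are about equally far along at the transition state of the hydrogen member. How evenly do the two bonds change in each member? The synchronicity at the transition state of the methoxy member, 0.83, is smaller than that at the transition state of the hydrogen member, 0.96. Some quantities can be set down once for the pair: the two members are about the same in the mean share of their change in bond order that the two forming bonds have made, the charge on C3 and the charge on C11, all at the transition state.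

At the end of the path, the reaction energy in electronic energy between the separate, relaxed molecules of the two sides at ωB97M-V/def2-TZVP//B3LYP-D3(BJ)/def2-SVP in the gas phase for the methoxy member, -48.1 kcal/mol, is lower than that for the hydrogen member, -41.5 kcal/mol. The geometries come with barriers of their own too: the barrier in electronic energy above the separated molecules at B3LYP-D3(BJ)/def2-SVP in the gas phase for the hydrogen member, 13.9 kcal/mol, and that for the methoxy member, 14.7 kcal/mol, are about the same.

Now the charges on the two alkyne carbons. The charge on C4 at the transition state of the methoxy member, 0.17 e, is more positive than that at the transition state of the hydrogen member, -0.16 e, and the charge on C8 at the transition state of the methoxy member, -0.29 e, is more negative than that at the transition state of the hydrogen member, -0.16 e.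

Does the charge on C8 go along with the barrier in this pair?

In this pair the lower barrier in electronic energy above the separated molecules at ωB97M-V/def2-TZVP//B3LYP-D3(BJ)/def2-SVP in the gas phase goes with the less negative charge on C8 at the transition state.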